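The two molecules are an open-chain diene with a methyl group at each end and an aldehyde whose carbonyl group is joined to a vinyl group: `C/[CH:6]=[CH:8]/[CH:5]=[CH:4]/C.C=C[CH:7]=[O:3]>>C=C[C@@H:7]1[C@H:6](C)[CH:8]=[CH:5][C@H:4](C)[O:3]1`. The product as drawn is a six-membered ring holding one oxygen atom and one double bond. Two bonds form, C6-C7 and C4-O3. Where the path begins, the two partners lie side by side in one complex.

In the order reactant end of the path, transition state, product end, the bonds that change have these Wiberg orders (IAO basis, at B3LYP-D3(BJ)/def2-SVP): C6-C7 0.01, 0.43, 0.96; C4-O3 0.01, 0.41, 0.95; C8-C5 1.10, 1.47, 1.92; C6-C8 1.84, 1.37, 1.01; C5-C4 1.84, 1.37, 1.01; C7-O3 1.86, 1.38, 0.94. A synchronicity of 1 would mean that the bonds that form or break (C6-C7 and C4-O3) have all gone through the same share of their change in bond order at the transition state; it is 0.97, and the bonds that only change their order are not counted in it.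

In e, and once more in the order reactant end of the path, transition state, product end, the labelled atoms bear these IAO charges, at B3LYP-D3(BJ)/def2-SVP: C6 -0.12, -0.12, -0.11; C8 -0.15, -0.10, -0.15; C5 -0.15, -0.18, -0.17; C4 -0.12, 0.05, 0.10; C7 0.26, 0.14, 0.09; O3 -0.39, -0.45, -0.41. C7 is the carbonyl carbon of the aldehyde, bonded to the oxygen O3 and to the vinyl group, and in the product it is a ring carbon next to the ring oxygen; the largest shift toward negative charge among the labelled atoms on the way to the transition state is C7's: 0.12 e. C4 is a terminal carbon of the diene, bearing a methyl group, and it is the carbon that becomes bonded to the carbonyl oxygen; among the labelled atoms C4 has become more positive by 0.17 e on the way to the transition state, more than any other. Of the whole shift in charge on the labelled atoms the larger part lies before the transition state. Added up over the changing bonds that end at one atom, the Wiberg orders at the reactant end of the path, at the transition state and at the product end come to: C7 (C6-C7 and C7-O3): 1.87, 1.81, 1.90, the same within 0.10 at all three; C4 (C4-O3 and C5-C4): 1.85, 1.78, 1.96, at the transition state neither lowest nor highest by as much as 0.10.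

At the transition state the reacting atoms form a ring of six atoms, with the endo shape, the vinyl group of the aldehyde staying outside that ring. For this ring closure at the carbonyl group the calculation gives a 24.1 kcal/mol barrier in electronic energy above the separated molecules at ωB97M-V/def2-TZVP//B3LYP-D3(BJ)/def2-SVP in the gas phase.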